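Look at what sits around the reacting atoms before anything else. The aldehyde `C[C:3](C)([CH3:6])[CH:2]=O` has its formyl carbon C2 bonded straight to C3, a carbon with four carbon neighbours: C2, two methyl groups and a third methyl carbon, C6, which carries H6. The other partner, `[CH2:7]=[CH2:9]`, is plain ethylene, C7 and C9 joined by a double bond, with nothing on either end but hydrogen. The reaction as drawn is `[CH2:7]=[CH2:9].C[C:3](C)([CH:2]=O)[CH3:6]>>C[C:3](C)=[CH2:6].O=[CH:2][CH2:9][CH3:7]`.

Reading the drawing, two bonds form, C2-C9 and H6-C7, and two break, C6-H6 and C3-C2. C3-C6 rises to a double bond and C9-C7 drops to a single bond. C3 and C6 remain in the alkene `[CH2:6]=[C:3](C)C`, and C2, C9 and C7 make up the aldehyde `[CH3:7][CH2:9][CH:2]=O`. The six atoms C2, C3, C6, H6, C7 and C9 form a ring at the transition state.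

The forecaster thought of the step as a rearrangement of neutral sigma bonds with no metal or initiator to help. It reasoned that swapping a carbon-carbon bond and a carbon-hydrogen bond this way would be costly. It argued that the strong carbon-carbon bond would have to stretch before any new bonding was gained. The forecaster expected a little help from the carbonyl on C2 and none from ethylene. The forecaster expected H6-C7 to change before C2-C9, since the light hydrogen would travel a short distance while the carbon framework would need large motion of heavy atoms. The forecaster pictured the path as running in two stages through its single transition state. The forecaster assumed a roughly thermoneutral exchange, and it concluded that the transition state should lie near the middle.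

What I want from the calculation are plain answers: where the top of the climb lies, how high it is, and in what sequence the bonds change. Energies are given in electronic energy at B3LYP-D3(BJ)/def2-SVP in the gas phase, unless something else is named, and a barrier is counted from the complex of the two partners. By bond order is meant the Wiberg bond order in the IAO basis. Four distances are worth watching along the computed path: the two new contacts H6-C7 and C2-C9, and the two old bonds C6-H6 and C3-C2.

Start with the lengths of those four at a point low on the climb. At 3% of the stretch of the path in which the bonds change the electronic energy at B3LYP-D3(BJ)/def2-SVP in the gas phase is 27.7 kcal/mol above the complex of the two partners, with H6-C7 at 1.92 Å (bond order 0.04), C2-C9 at 2.21 Å (0.12), C6-H6 at 1.09 Å (0.92), C3-C2 at 1.54 Å (0.94).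

Where does the top of the climb lie? The transition state lies at 50% of the stretch of the path in which the bonds change. For its place on the path, the blind forecast that the transition state would be central holds: judged by how far the bond changes have come, the transition state is central.

How high is that top? For this saddle point the calculation gives a 61.5 kcal/mol barrier in electronic energy above the complex of the two partners at B3LYP-D3(BJ)/def2-SVP in the gas phase. The same saddle point also carries a 68.2 kcal/mol barrier in electronic energy above the complex of the two partners at ωB97M-V/def2-TZVP//B3LYP-D3(BJ)/def2-SVP in the gas phase. The blind forecast of 48.0 kcal/mol for the barrier in electronic energy above the complex of the two partners at B3LYP-D3(BJ)/def2-SVP in the gas phase lies 13.5 kcal/mol under the calculated value.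

Now the sequence of events, bond by bond. Take the two new bonds: C2-C9 is half changed at 37% of the stretch of the path in which the bonds change, and H6-C7 is half changed at 52% of that stretch. For the two old bonds, C6-H6 is half changed at 52% of that stretch, and C3-C2 is half changed at 61% of that stretch. Along the path C3-C2 lags behind C2-C9. The forecast that the old carbon-carbon bond would have to stretch before any new bonding was gained does not hold. On the sequence of the two new bonds: the blind forecast that H6-C7 would change before C2-C9 along the path does not hold: along the path H6-C7 lags behind C2-C9. The forecast that the path would run in two stages does not hold: along the path the bonds change in one stage.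

Past the top, look at the same four distances once more. At 76% of the stretch of the path in which the bonds change the electronic energy at B3LYP-D3(BJ)/def2-SVP in the gas phase is 43.1 kcal/mol above the complex of the two partners, with H6-C7 at 1.09 Å (bond order 0.85), C2-C9 at 1.55 Å (0.95), C6-H6 at 1.69 Å (0.10), C3-C2 at 2.01 Å (0.26). At 76% of that stretch the path is not yet at its end: the energy there lies 48.9 kcal/mol above the minimum at the product end of the path. The step comes out with a reaction energy of -5.8 kcal/mol in electronic energy between the minima at the two ends of the path at B3LYP-D3(BJ)/def2-SVP in the gas phase. At this level the step is more downhill than the roughly thermoneutral exchange that the forecaster assumed.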